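`CO[C:2]1=[CH:9]C[CH:6]=[CH:7]1.FC(F)(F)[CH:5]=[O:4]`

Bonds to make: C6-C5 and C9-O4, in `CO[C:2]1=[CH:9]C[CH:6]=[CH:7]1.FC(F)(F)[CH:5]=[O:4]>>CO[C:2]1=[CH:7][C@H:6]2C[C@@H:9]1[O:4][C@@H:5]2C(F)(F)F`. As drawn, from left to right, this step is a hetero-Diels-Alder reaction of a diene with a heterodienophile. The diene is a methoxycyclopentadiene. Its five-membered carbon ring holds the double bonds C2-C9 and C6-C7, linked through the single bond C7-C2, and a methylene carbon closes the ring between the diene ends C6 and C9. The methoxy group stands on C2, an inner carbon of the diene; C6, C7 and C9 each carry one hydrogen. The heterodienophile is trifluoroacetaldehyde, with C5-O4 as its double bond, and C5 carries the trifluoromethyl group and one hydrogen. Each end of the diene takes one end of that double bond: C6 binds C5, and C9 binds O4. C5-O4 drops to a single bond, C2-C9 and C6-C7 drop to single bonds, and C7-C2 rises to a double bond. New in the product is the bicycle: O4 and C5 bridge C9 and C6 alongside the methylene carbon, and the methoxy group now sits on the double bond C7-C2. At the saddle point the reacting atoms form a ring of six atoms, exo with the trifluoromethyl group as reference. Measured from the separated molecules, the two barriers share one level, B3LYP-D3(BJ)/def2-SVP, which also gave geometries and harmonic frequencies; each gas counts as ideal, 1 atm, 298.15 K; in this class two molecules meet at the saddle point. A Gibbs free energy of activation adds to the electronic barrier the changes in zero-point energy, thermal enthalpy and, times minus the temperature, entropy. For this step the calculation gives 9.5 kcal/mol in electronic energy and 25.1 kcal/mol in free energy: its correction is +15.6 kcal/mol. Two molecules become one unit at the saddle point, so free motion turns into vibration: the entropy term alone comes to +14.3 kcal/mol. Counted over 630 of the class's steps, the correction has a median of +15.1 kcal/mol; the middle four fifths reach from +14.2 kcal/mol to +15.9 kcal/mol; the step told here lies inside that range. For a further step of the class: its electronic barrier plus 15.1 kcal/mol, margin 0.9 kcal/mol: enough in at least four of five counted steps. Here: 24.6 kcal/mol by the sum, 25.1 kcal/mol by the calculation: 0.5 kcal/mol apart, inside the margin.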